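`COC(=O)[C:4]1=[C:10](C(F)(F)F)[N:5](C)[C:2](=[O:8])[C:3]1=O>>COC(=O)[C:4](/[C:10](C(F)(F)F)=[N:5]/C)=[C:3]=O.[C-:2]#[O+:8]`

`COC(=O)[C:4]1=[C:10](C(F)F)[N:5](C)[C:2](=[O:8])[C:3]1=[O:1]>>COC(=O)[C:4](/[C:10](C(F)F)=[N:5]/C)=[C:3]=[O:1].[C-:2]#[O+:8]`

One class holds both reactions shown: taken from left to right as drawn, either one is a loss of carbon monoxide from a pyrrole-2,3-dione to an imidoylketene.

The single change between the two structures is on C10: the trifluoromethyl member carries a trifluoromethyl group there, and the difluoromethyl member carries a difluoromethyl group, with a hydrogen in the place of one fluorine.

On the left-hand side of each reaction stands one molecule, built on a five-membered ring of four carbons and one nitrogen. Going round from the ring nitrogen N5, which carries a methyl group: C2 is a carbonyl carbon, double-bonded to O8; C3 is a second carbonyl carbon; C4 bears the methyl ester group and is double-bonded to C10; and C10 is bonded back to N5. On the right-hand side stand two molecules: carbon monoxide, made of C2 and O8, and an open-chain imidoylketene that holds all the other atoms.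

The same bonds change in both members. N5-C2 and C2-C3 break, and no bond joins two atoms that were unbonded on the left. N5-C10 rises to a double bond, C3-C4 rises to a double bond, and C4-C10 drops to a single bond. C2-O8, double on the left, is triple on the right.

On each side, the changed group sits on C10, itself an atom whose bonds change. In the ring, C10 has C4 and N5 as neighbours, and in the open chain it has the same two. The broken bond N5-C2 starts at that neighbour N5, and C2-C3 lies further off.

The same structures, those optimised at B3LYP-D3(BJ)/def2-SVP, are used at both levels; neither the kind of energy nor the medium changes: each number is an electronic reaction energy in the gas phase; lower means more negative or less positive, and a lower member is named only where the two differ by more than 1.0 kcal/mol; both reaction energies are defined alike: the difference between the separate, relaxed molecules of the two sides, with the left-hand side subtracted.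

The trifluoromethyl member's reaction energy at M06-2X/def2-TZVP amounts to 23.8 kcal/mol, the difluoromethyl member's to 29.1 kcal/mol, so that the trifluoromethyl member lies 5.3 kcal/mol lower.

The reaction energies at ωB97M-V/def2-TZVP are 24.4 kcal/mol (the trifluoromethyl member) and 29.3 kcal/mol (the difluoromethyl member): the trifluoromethyl member is lower in reaction energy by 4.9 kcal/mol.

The difference, the difluoromethyl member's reaction energy less the trifluoromethyl member's, is what a formal exchange would cost or give: the difluoromethyl member's reaction forwards together with the trifluoromethyl member's backwards.

The trifluoromethyl member's reaction energy shifts by +0.6 kcal/mol between M06-2X/def2-TZVP and ωB97M-V/def2-TZVP; the difluoromethyl member's shifts by +0.2 kcal/mol; the difference between the two changes by 0.4 kcal/mol, from +5.3 kcal/mol to +4.9 kcal/mol.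

Within the class (202 counted pairs from 139 reactions), one reaction energy shifts by 0.3 kcal/mol and a pair's difference by 0.3 kcal/mol (median sizes); in eight pairs out of ten the difference changes by 0.7 kcal/mol at most; a lower member is named at M06-2X/def2-TZVP in 144 pairs; at ωB97M-V/def2-TZVP that member stays lower in 136, gives way in none, and the call is too close in 8; this pair is part of that count.

If a further pair from the class is to be judged, the difference at ωB97M-V/def2-TZVP can be put equal to the one at M06-2X/def2-TZVP, a rule that is off by 0.7 kcal/mol or less eight times out of ten; the lower member stays the lower in 136 of 144 pairs that can be ranked; here the difference is no steadier than a single reaction energy, whose median shift is 0.3 kcal/mol against 0.3 kcal/mol; agreement between the two settings is counted; the accuracy of either level is a separate matter.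

This pair: a change of 0.4 kcal/mol in the difference, within the 0.7 kcal/mol that covers eight pairs in ten; the trifluoromethyl member stays the lower member, at M06-2X/def2-TZVP and at ωB97M-V/def2-TZVP.

How often such an estimate holds was counted on some computed cases of the class; for further cases it may hold less often.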